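`C[C@@:6]1(C(F)(F)C(F)(F)F)[CH:4]=[CH:5][CH2:3]1>>C/[C:6](C(F)(F)C(F)(F)F)=[CH:4]\[CH:5]=[CH2:3]`

`CC(C)(C)O[C@:6]1(C)[CH:4]=[CH:5][CH2:3]1>>CC(C)(C)O/[C:6](C)=[CH:4]/[CH:5]=[CH2:3]`

The two reactions drawn here belong to one class: read from left to right, each is an electrocyclic ring opening of a cyclobutene.

Between the two structures one group differs: the substituent on C6 is pentafluoroethyl in the pentafluoroethyl member and tert-butoxy in the tert-butoxy member. Each reactant is a cyclobutene, a four-membered carbon ring with one double bond. The ring runs C6, C4, C5, C3. C4 and C5 are the two alkene carbons, each carrying one hydrogen, and C3 is a methylene carbon joining C5 to C6. C6 is a quaternary ring carbon that bears a methyl group in both molecules, beside the varied substituent. In the pentafluoroethyl member that substituent is attached through carbon, a difluoromethylene unit carrying a trifluoromethyl end; in the tert-butoxy member it is attached through oxygen, which carries a tertiary carbon with three methyl groups. The bond changes are common to both reactions. C6-C3 breaks, and no new bond forms between atoms that were unbonded. C6-C4 rises to a double bond, C5-C3 rises to a double bond, and C4-C5 drops to a single bond. The varied group sits directly on C6, an end of the bond that breaks. Each product is an open-chain conjugated diene, with C3 as its terminal methylene and C6 as its other end, holding the methyl group and the varied substituent.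

One set of geometries, from B3LYP-D3(BJ)/def2-SVP, serves both levels; for either member a barrier is the height above the reactant at its lowest located minimum; every barrier below is an electronic energy in the gas phase; a gap is called only where it is larger than 1.0 kcal/mol. At B3LYP/def2-SVP one finds a barrier of 38.9 kcal/mol for the pentafluoroethyl member and of 24.9 kcal/mol for the tert-butoxy member; the gap is 14.0 kcal/mol, and the lower barrier is the tert-butoxy member's. The pentafluoroethyl member's barrier stands at 38.8 kcal/mol and the tert-butoxy member's at 24.6 kcal/mol at B3LYP-D3(BJ)/def2-SVP; the gap is 14.2 kcal/mol, and the lower barrier is the tert-butoxy member's. The barriers move by -0.1 kcal/mol for the pentafluoroethyl member and by -0.3 kcal/mol for the tert-butoxy member between B3LYP/def2-SVP and B3LYP-D3(BJ)/def2-SVP; the tert-butoxy member's barrier less the pentafluoroethyl member's makes a gap of -14.0 kcal/mol before the change and of -14.2 kcal/mol after, a move of 0.2 kcal/mol. With 177 pairs of 120 reactions of this class counted, a gap moves by 0.1 kcal/mol in the median where a barrier moves by 0.7 kcal/mol (sizes alone), and by 0.8 kcal/mol or less in eight pairs of ten; 113 of the pairs have a gap that is called at B3LYP/def2-SVP: at B3LYP-D3(BJ)/def2-SVP the order is kept in 107 of these, turned round in none and too close to call in 6; this pair is among those counted. If a further pair of this class is in question, the gap at B3LYP/def2-SVP stands for the gap at B3LYP-D3(BJ)/def2-SVP, give or take 0.8 kcal/mol in eight cases of ten; a single barrier is another matter: its median move, 0.7 kcal/mol, is at least twice the gap's, 0.1 kcal/mol; what is counted is how the change of level carries through a pair, not the error of either level. The gap of this pair moves by 0.2 kcal/mol, which lies within the 0.8 kcal/mol of eight in ten; the order of the two holds, with the tert-butoxy member the lower at B3LYP/def2-SVP as at B3LYP-D3(BJ)/def2-SVP.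

How often such an estimate holds was counted on some computed cases of the class; for further cases it may hold less often.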